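Which bonds are made and which are lost in `C[C:1]#[N+:8][O-:3].CS[CH:6]=[CH2:2]>>CS[C@@H:6]1[C:1](C)=[N:8][O:3][CH2:2]1`?

The step drawn here, read from left to right, is a 1,3-dipolar cycloaddition of a nitrile oxide to an alkene.

Two bonds have to be made, C1-C6 and O3-C2, and no atom leaves either molecule. On the left stand `C[C:1]#[N+:8][O-:3]`, the nitrile oxide, and `[CH2:2]=[CH:6]SC`, the alkene. In the nitrile oxide, C1 bears a methyl group and is triply bonded to N8, which carries a formal positive charge; N8 is bonded to O3, which carries a formal negative charge. In the alkene, C6 and C2 share the double bond; C6 bears a methylthio group and one hydrogen, and C2 is a methylene end. On the right stands one neutral molecule, `CS[C@H:6]1[CH2:2][O:3][N:8]=[C:1]1C`, with a ring of five atoms: C1, N8, O3, C2 and C6. There C6-C2 drops to a single bond, and C1-N8 is a double bond. C6 carries four different substituents, sulfur, hydrogen, C1 and C2, and is drawn with a defined configuration.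

Reaction energies are differences between the separate, relaxed molecules of the two sides; the energies are electronic, in the gas phase; only the level of the energy changes: the geometries are those of B3LYP-D3(BJ)/def2-SVP. This step's reaction energy reads -41.7 kcal/mol at B3LYP-D3(BJ)/def2-SVP and -47.3 kcal/mol at ωB97M-V/def2-TZVP: the reaction energy shifts by -5.6 kcal/mol. In this class, with 1,539 steps counted, the median shift is -7.2 kcal/mol and eight of ten fall between -9.6 kcal/mol and -5.8 kcal/mol; among those counted, this step lies over that span. For a further step in this class, take 7.2 kcal/mol off the value at B3LYP-D3(BJ)/def2-SVP, and the result estimates its reaction energy at ωB97M-V/def2-TZVP; the margin is 2.4 kcal/mol, as far as that span reaches from the median; what the margin covers is the shift's spread among the counted steps, not the error of either level. On this step: -41.7 kcal/mol less 7.2 kcal/mol gives -48.9 kcal/mol, where ωB97M-V/def2-TZVP gives -47.3 kcal/mol; the difference, 1.6 kcal/mol, is inside the margin; a step beyond the span's end nearer the median can still lie inside the margin, which is the span's longer side.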